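`C[Se@@:8]([CH2:1][C:4]([N+](=O)[O-])=[CH2:6])=[O:9]`

C6-O9 has to form and C1-Se8 has to break in `C[Se@@:8]([CH2:1][C:4]([N+](=O)[O-])=[CH2:6])=[O:9]>>C[Se:8][O:9][CH2:6][C:4]([N+](=O)[O-])=[CH2:1]`. The step drawn here, read from left to right, is a [2,3]-sigmatropic rearrangement of an allylic sulfoxide or selenoxide (the Mislow-Evans type). The reactant is a chain of three carbons hung on selenium: C1 is a methylene bonded to Se8 and to C4, and C4 carries a nitro group and is double-bonded to C6, the methylene end. Se8 also bears a methyl group and, as drawn, a double bond to O9, and it is a stereocentre in the drawing of the reactant. In the product, O9 links C6 to Se8, and selenium has two bonds. Se8-O9 drops to a single bond, C6-C4 drops to a single bond, and C4-C1 rises to a double bond, with C1 as the new methylene end. The drawing of the product has no stereocentre. Nothing was optimised in a solvent model: the gas-phase geometries are kept, and the energy in such a model is computed on them as they are; a barrier is counted from the reactant at its lowest located minimum; all barriers rest on electronic energies from B3LYP-D3(BJ)/def2-SVP. For this step the calculation gives a barrier of 6.0 kcal/mol in the gas phase and of 6.3 kcal/mol in a conductor-like polarizable continuum model of acetonitrile: the change of medium shifts the barrier by +0.3 kcal/mol. Taking the 157 counted steps of the class together, the shifts centre on a median of +2.8 kcal/mol, with eight of ten inside +1.9 kcal/mol to +3.4 kcal/mol; this step is one of the counted; it lies below that span. Should a further step of the class come up, to get the barrier in the conductor-like model of acetonitrile, add 2.8 kcal/mol to the one in the gas phase, plus or minus 0.9 kcal/mol, the span's greatest distance from the median; the margin takes up the spread of the shift: how near a continuum model comes to a real solvent is another matter. Taking this step as the case, 6.0 kcal/mol plus 2.8 kcal/mol is 8.8 kcal/mol; computed in the conductor-like model of acetonitrile, the barrier is 6.3 kcal/mol; the gap, 2.5 kcal/mol, lies outside the margin; the barrier in the gas phase, left as it is, lies 0.3 kcal/mol from the value computed in the conductor-like model of acetonitrile: nearer than the rule's estimate.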